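Two formal charges on one molecule: that was the first thing to catch the eye in `CC(C)(C)O[C@:1](Oc1ccccc1)([N@H+:5]1C[C@@H](Sc2ccc(Cl)cc2)C[C@H]1C(=O)O)[O-:6].[nH:11]1cccc[c:10]1=[O:9]>>[C@:1](Oc1ccccc1)([OH:6])([N:5]1[C@H](C(O)=O)C[C@H](Sc2ccc(cc2)Cl)C1)OC(C)(C)C.c1ccc[c:10]([OH:9])[n:11]1`. The forecaster thought at once that a charge-separated adduct of this kind should be very unstable in the gas phase.

Before we follow that thought, read the drawing with me. On the left, C1 carries O6, which bears the negative charge. C1 also carries N5, which bears H5 and the positive charge. Two further oxygens sit on C1, one with a tert-butyl group and one with a phenyl group. The adduct's ring has five members, and it bears a carboxylic acid group and a sulfur-linked chlorophenyl group. The second reactant is the pyridone, with H11 on N11 and O9 double-bonded to C10. What must change? O6-H11 forms and H5-O9 forms, while N5-H5 breaks and N11-H11 breaks. In the products, O6 carries the former H11, O9 carries the former H5, and neither formal charge remains.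

The change drawn is a proton relay by way of 2-pyridone that turns a zwitterionic tetrahedral adduct into the neutral form.

So what would you predict from the drawing alone? The forecaster reasoned that an alkoxide on a carbon bearing two further oxygens should be a strong base. The forecaster judged the ammonium at N5 to be a strong acid. The forecaster concluded that neutralising these charges should release a great deal of energy. It expected this release to keep the barrier down. The forecaster pictured a small shift of the two protons, with slight motion of the heavy atoms.

And the lengths? The forecaster assumed that O6 would be the most basic site and would take H11 first. H11 should then sit mostly on O6 in the transition structure. The forecaster reasoned that the ring left behind would be more basic at O9 and that this would pull H5 off N5. The N5-H5 bond should therefore be clearly stretched at the transition state, and O6-H11 should be somewhat shorter than that stretched bond.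

Now for the calculation. A neural network potential named OrbMol v2 produced the geometries and energies. Barriers start from the path's first minimum, as gas-phase electronic energy; at the reactant end the molecules lie together as one complex.

How high is the climb, then? The calculation arrives at a barrier of 5.8 kcal/mol. The blind forecast of 2.5 kcal/mol for the barrier turned out 3.3 kcal/mol too low. For the step as a whole, the balance is a reaction energy of -3.1 kcal/mol between the two end minima, the products staying together as one complex. At this level, and between these minima, the step releases less energy than the forecaster expected. The barrier counts from a single arrangement and conformer of the partners, and a lower one may exist.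

Where do the protons stand on either side of the saddle point? The two bonds that break show an N5-H5 length of 1.05 Å at the path's reactant end and an N11-H11 distance of 1.05 Å at the reactant end. The two that form show O6-H11 of length 0.99 Å at the end of the path and an H5-O9 distance of 0.99 Å at the product end.

Next, ask how far each bond has changed. Wiberg bond orders stem from GFN2-xTB. For the two bonds that form, you get a bond order of 0.46 for O6-H11 at the saddle point and a bond order of 0.35 for H5-O9. For the two that break, you get a bond order of 0.53 for N5-H5 and a bond order of 0.41 for N11-H11. The two carbon-oxygen bonds next to the moving protons appear with a bond order of 1.13 for C1-O6 and a bond order of 1.32 for O9-C10.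

Now take the distances at the saddle point, beginning with the two bonds that break. N11-H11 at the saddle, 1.30 Å, is longer than N5-H5, 1.21 Å. The blind guess of 1.22 Å for N5-H5 in the transition structure came out 0.01 Å too long.

What about the two that form? O6-H11 at the saddle point, 1.19 Å, is shorter than H5-O9, 1.30 Å. The blind guess of 1.15 Å for O6-H11 at the saddle point was 0.04 Å too short. The potential was fitted to ωB97M-V with def2-TZVPD. The energy of the saddle point was lowered by three tenths of a kcal/mol, to agree with DFT on steps of this kind. The electronic energies hold no zero-point energy, and a hydrogen moves in this step.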